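Let us begin with what you can read off the drawing: `[CH2:7]=[CH:4][CH2:8][O:2][CH:1]=[S:3]>>[CH2:7]([CH:4]=[CH2:8])[S:3][CH:1]=[O:2]`. On the left, C1 carries one hydrogen, a double bond to S3 and a single bond to O2. O2 carries the allyl group through its methylene end C8, and C8 is joined to C4, which is doubly bonded to the methylene end C7. On the right, the allyl group is bonded to S3 through C7, and C1 has its double bond to O2. The step drawn here, read from left to right, is a concerted [3,3] rearrangement of an O-allylic thiono compound to the S-allylic thiolo compound.

What has to change? S3-C7 forms and O2-C8 breaks. C1-O2 rises to a double bond and S3-C1 drops to a single bond. C8-C4 rises to a double bond and C4-C7 drops to a single bond. The reacting atoms O2, C1, S3, C7, C4 and C8 form a ring of six atoms, a chair at the transition state.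

What would you expect from these structures alone? The forecaster reasoned that trading a carbon-sulfur double bond for a stronger carbon-oxygen double bond would make the step strongly downhill. It concluded that the transition state should be early. The forecaster argued that the breaking of O2-C8 should lead, since the oxygen side would be a good leaving group and sulfur would bind late and at long range. It expected a barrier lower than that of an all-carbon rearrangement. It pictured a single transition state with no intermediate, so the path should run in one stage.

Now to the calculation. The level is B3LYP-D3(BJ)/def2-SVP in the gas phase and the energies are given in electronic energy, unless something else is named; a barrier is counted from the minimum at the reactant end of the path. By bond order is meant the Wiberg bond order in the IAO basis, by charge the IAO charge. Keep your eye on S3-C7 and O2-C8 along the path. 4% into the stretch of the path in which the bonds change, the electronic energy at B3LYP-D3(BJ)/def2-SVP in the gas phase stands at 21.8 kcal/mol above the minimum at the reactant end of the path; S3-C7 is 2.78 Å long (bond order 0.06), O2-C8 is 1.54 Å long (0.81).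

Where does the transition state lie? The transition state comes at 32% of the stretch of the path in which the bonds change. How high is the barrier? The calculation gives a barrier in electronic energy above the minimum at the reactant end of the path at ωB97M-V/def2-TZVP//B3LYP-D3(BJ)/def2-SVP in the gas phase that comes to 34.6 kcal/mol. The path's own profile has a barrier in electronic energy above the minimum at the reactant end of the path at B3LYP-D3(BJ)/def2-SVP in the gas phase that comes to 30.7 kcal/mol. The blind forecast of 23.0 kcal/mol for the barrier in electronic energy above the minimum at the reactant end of the path at B3LYP-D3(BJ)/def2-SVP in the gas phase lies 7.7 kcal/mol under the calculated value. And the position of the saddle point? The blind forecast that the transition state would be early does not hold: judged by how far the bond changes have come at the transition state, 40% on average (under 40% early, over 60% late), the transition state is central; the per cent of the stretch says where it lies on the way, which is another measure.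

Do the two bonds change at once or one after the other? O2-C8 is half changed at 30% of the stretch of the path in which the bonds change, and S3-C7 is half changed at 49% of that stretch. At the transition state, O2-C8 is further along than S3-C7. The blind forecast that O2-C8 would change before S3-C7 along the path holds: along the path O2-C8 changes before S3-C7. How many stages does the path have? The forecast that the path would run in one stage holds: the path has a single stage.

Look once more at S3-C7 and O2-C8, this time beyond the saddle point. 96% into the stretch of the path in which the bonds change, the electronic energy at B3LYP-D3(BJ)/def2-SVP in the gas phase stands at 7.9 kcal/mol above the minimum at the reactant end of the path; S3-C7 is 2.00 Å long (bond order 0.87), O2-C8 is 2.52 Å long (0.03). At 96% of that stretch the path is not yet at its end: the energy there lies 19.1 kcal/mol above the minimum at the product end of the path. The step has a -11.2 kcal/mol reaction energy in electronic energy between the minima at the two ends of the path at B3LYP-D3(BJ)/def2-SVP in the gas phase.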